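Reading `C[S:1]C(F)(F)F.Fc1cc(F)cc([C:9](=[O:4])[O:2][OH:7])c1>>C[S@:1](C(F)(F)F)=[O:7].Fc1cc(F)cc([C:9]([OH:4])=[O:2])c1`, the bonds to make are S1-O7 and H7-O4, and the bonds to break are O7-H7 and O7-O2. As drawn, from left to right, this step is an oxidation of a sulfide or thiophene at sulfur by a peracid.

The sulfide is simple: S1 carries a methyl group and a trifluoromethyl group, each through a single bond to carbon, and the step touches neither of those two bonds. The oxidant is a peroxy acid built on a benzene ring. That six-membered ring carries two fluorine atoms, meta to each other and each meta to the ring carbon that bears C9. C9 is the carbonyl carbon of the peroxy acid group, with a double bond to O4 and a single bond to O2. O2 is bonded to O7, and O7 bears H7, so the chain runs C9, O2, O7, H7.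

O7 is the oxygen that has to end up on S1, and it leaves O2 to do so. H7 has to pass from O7 to O4, and both of these oxygens belong to the peracid. On the carbon, O2-C9 rises to a double bond and C9-O4 drops to a single bond, all in the same step. The ring and its fluorine atoms stay as drawn.

New in the products: S1 now bears O7 and is a sulfoxide, drawn with one configuration at sulfur, and C9 now bears O2 as its carbonyl oxygen and O4 with the former H7 as a hydroxyl group, which makes a carboxylic acid.

Gas phase, electronic energies, barriers from the separated molecules; the geometries come from B3LYP-D3(BJ)/def2-SVP. At B3LYP-D3(BJ)/def2-SVP this step's barrier is 10.6 kcal/mol, at ωB97M-V/def2-TZVP 20.4 kcal/mol: a move by +9.8 kcal/mol. Eight of ten of the 56 steps of its class computed alike show a move between +9.7 kcal/mol and +12.2 kcal/mol, with a median of +10.6 kcal/mol: this step lies inside that span. What to allow for on a next step of this class computed alike: 1.6 kcal/mol around the barrier at B3LYP-D3(BJ)/def2-SVP with the class's median added, as in eight of ten or more of these steps. Held against this step: the sum, 21.2 kcal/mol, lies 0.8 kcal/mol from the barrier at ωB97M-V/def2-TZVP, 20.4 kcal/mol: inside the allowance.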